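Bonds to make and break, by label, read off the drawing: `FC(F)(F)Oc1ccc([C:5]#[N+:9][CH-:8][CH:1]=[CH2:3])cc1>>FC(F)(F)Oc1ccc([C:5]2=[N:9][CH:8]=[CH:1][CH2:3]2)cc1`. The step drawn here, read from left to right, is a 1,5-electrocyclisation of a C-vinyl nitrile ylide. C5-C3 is the one new bond. Left side: a single open chain running C5, N9, C8, C1, C3, one molecule carrying two formal charges, plus on N9 and minus on C8. Right side: a neutral ring of five atoms, four carbons and the nitrogen N9, closed by C5-C3 between the chain's two ends. Both ends of the chain are carbons, so the closure is a carbon-carbon bond. Nothing breaks outright; the other drawn changes sit along the chain. C5-N9 is written triple in the ylide and double in the ring. C1-C3, the terminal double bond of the vinyl group, drops to a single bond. C8-C1, a single bond in the ylide, rises to a double bond. In the ring, C3 is the one saturated member. What sits at the reacting atoms: C5 carries a phenyl ring, with a trifluoromethoxy group para to C5 on that ring. C3 is a methylene end with two hydrogens. C8 and C1 carry one hydrogen each. The two reaction energies told here are taken between the reactant and the product, each at its lowest located minimum, as the product side's energy less the reactant side's; throughout this class one molecule becomes another; the level is B3LYP-D3(BJ)/def2-SVP in the gas phase, for geometries and harmonic frequencies too. This step has an electronic reaction energy of -42.1 kcal/mol; with zero-point energy it stands at -40.1 kcal/mol: a correction of +2.0 kcal/mol. Every vibration keeps some energy even at absolute zero, its zero-point energy; the number of molecules stays the same, so no free motion is traded for vibration: the correction comes from vibrations that have grown stiffer or softer. Leaving the class aside and counting all 14,077 computed steps in which one molecule becomes another, none larger than 26 non-hydrogen atoms, 0.0 kcal/mol is the median correction, and from -0.9 kcal/mol to +1.8 kcal/mol lie four in five; for a step whose class is not counted, that gives: the electronic reaction energy as it stands, margin 1.8 kcal/mol. Among 99 counted steps of this class the median correction is +1.9 kcal/mol; +1.6 kcal/mol to +2.1 kcal/mol holds four in five; the step told here stands inside that range. The finer rule puts the reaction energy with zero-point energy of a further step of the class at its electronic reaction energy plus 1.9 kcal/mol, margin 0.3 kcal/mol, as far as that range reaches from the median; it is the correction's spread that the margin measures: how accurate the reaction energy is at this level is another matter. Worked on this step, the rule by the count of molecules keeps -42.1 kcal/mol; computed: -40.1 kcal/mol; 2.0 kcal/mol apart, outside the count's margin of 1.8 kcal/mol. The class's rule yields -42.1 kcal/mol plus 1.9 kcal/mol, that is -40.2 kcal/mol, and leaves 0.1 kcal/mol to the computed -40.1 kcal/mol: inside the class's margin of 0.3 kcal/mol; on this step the class's rule is the closer of the two. B3LYP-D3(BJ)/def2-SVP puts this step's electronic reaction energy too high: on the same geometries ωB97M-V/def2-TZVP gives -50.8 kcal/mol.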